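Notes to self on the boat path of this diene rearrangement. What the forecaster could see: the drawn structures, the list of bonds that change, the boat shape of the ring of reacting atoms, and what was asked. What it could not see: any energy, any length, any bond order from the calculation.

The structures come before anything else. The reactant is `c1cncc([C:2]([CH2:4][CH2:3][CH:9]=[CH2:1])=[CH2:7])c1` and the product is `c1cncc([C:2](=[CH2:4])[CH2:7][CH2:1][CH:9]=[CH2:3])c1`. C2 carries the pyridyl ring and is bonded to both C4 and C7. C3-C4 breaks. C1-C7 forms. C9-C3 rises to a double bond and C4-C2 rises to a double bond. C1-C9 drops to a single bond and C2-C7 drops to a single bond. The reacting atoms C1, C9, C3, C4, C2 and C7 make up a ring of six atoms. Stripped of its labels, the product is the same compound as the reactant, `C=CCCC(=C)c1cccnc1`.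

Now the forecaster's chain of thought, shortened. The forecaster reasoned that a rearrangement giving back the same compound should have its saddle point in the middle of the path. For the same reason it expected the two partial bonds to be close to each other in length. The forecaster thought that the pyridyl ring on C2 would stabilise some radical character at that carbon. It reasoned that this should take something off the barrier of the unsubstituted diene and should pull both partial bonds inward. The forecaster assumed that the boat would cost extra over the chair. It reasoned that the barrier should be the chair value of the parent compound, reduced for the aryl group and increased by the boat penalty. For the geometry it expected the forming bond to be slightly longer than the breaking one.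

On to the calculation, geometry before energy. C1-C7 is the bond being made, and the optimised saddle point has C1-C7 measuring 2.17 Å at the transition state. The forecast of 2.08 Å for C1-C7 came out 0.09 Å too short, which counts as a hit. For scale, the same pair of atoms ends up with C1-C7 measuring 1.55 Å at the product end of the path.

The bond being given up starts with C3-C4 measuring 1.54 Å at the reactant end of the path. In the boat saddle point the structure shows C3-C4 measuring 2.16 Å at the transition state. On this second distance, the forecast of 2.02 Å for C3-C4 came out 0.14 Å too short, which counts as a hit.

To keep the terms straight for later: by bond order is meant the Wiberg bond order in the IAO basis, by charge the IAO charge, at B3LYP-D3(BJ)/def2-SVP. The two partial bonds carry a C1-C7 bond order of 0.43 at the transition state and a C3-C4 bond order of 0.44. The four bonds along the two three-carbon arms are worth noting too. On the C1, C9, C3 arm I find a C1-C9 bond order of 1.46 and a C9-C3 bond order of 1.46. On the arm through C2 the values are a C4-C2 bond order of 1.40 and a C2-C7 bond order of 1.41.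

How far along is each partial bond? C1-C7 has covered 44% of the way to its product bond order. C3-C4 has covered 56% of the way to its product bond order. On average the two forming and breaking bonds stand at 50% of their change in bond order. The calculation also reports a synchronicity of 0.88 at the transition state, and the path has a single stage. Where the saddle point sits on the path: the blind forecast that the transition state would be central holds: the saddle point is central.

Energies come at the end of these notes. The convention: energies are given in free energy (low modes after Grimme, 1 M) at ωB97M-V/def2-TZVP//B3LYP-D3(BJ)/def2-SVP in the gas phase, unless something else is named, and a barrier is counted from the reactant at its lowest located minimum. The two sides of the equation are the same molecule, and the computed balance is a reaction energy of 0.0 kcal/mol in free energy (low modes after Grimme, 1 M) between the separate, relaxed molecules of the two sides at ωB97M-V/def2-TZVP//B3LYP-D3(BJ)/def2-SVP in the gas phase. The climb to the boat saddle point comes out as a barrier in free energy (low modes after Grimme, 1 M) above the reactant at its lowest located minimum at ωB97M-V/def2-TZVP//B3LYP-D3(BJ)/def2-SVP in the gas phase that comes to 43.8 kcal/mol. The blind forecast of 41.0 kcal/mol for the barrier in free energy (low modes after Grimme, 1 M) above the reactant at its lowest located minimum at ωB97M-V/def2-TZVP//B3LYP-D3(BJ)/def2-SVP in the gas phase came out 2.8 kcal/mol too low.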